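How high is the barrier of this step, and how far does the number differ from one level of theory to the next?

Begin with the bonds in `CO[C:6]([O:8][CH2:9][C:2](C)=[CH2:7])=[S:1]>>CO[C:6](=[O:8])[S:1][CH2:7][C:2](C)=[CH2:9]`: S1-C7 forms, and O8-C9 breaks. Take your time with the left side. C6 carries a methoxy group, a double bond to S1 and a single bond to O8. O8 is joined to the methylene carbon C9, and C9 to C2, which bears a methyl group and a double bond to the methylene end C7. Now read the right side. S1 is joined to C6 and to C7, and the double bond at C2 reaches C9. The bonds between these atoms change as well: C6-O8 rises to a double bond, S1-C6 drops to a single bond, C9-C2 rises to a double bond and C2-C7 drops to a single bond. Walk round the reacting atoms: S1, C6, O8, C9, C2, C7, and back to S1. At the saddle point they form a ring of six atoms, a chair. As drawn, from left to right, this step is a concerted [3,3] rearrangement of an O-allylic thiono compound to the S-allylic thiolo compound.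

The saddle point and the minima on both sides were optimised at B3LYP-D3(BJ)/def2-SVP, and every other level here is a single point on those geometries. That leaves three questions. How high is the barrier at each level? What is the reaction energy at each? And by how much does each barrier differ from the one at the geometry's own level?

Energies are given in electronic energy at B3LYP-D3(BJ)/def2-SVP in the gas phase, unless something else is named, and a barrier is counted from the reactant at its lowest located minimum. On that footing, the calculation gives a barrier of 27.1 kcal/mol at B3LYP-D3(BJ)/def2-SVP in the gas phase, in electronic energy, above the reactant at its lowest located minimum. Now take the basis sets in turn: the next single point brings a barrier of 26.3 kcal/mol at B3LYP-D3(BJ)/6-31G(d)//B3LYP-D3(BJ)/def2-SVP in the gas phase, in electronic energy, above the reactant at its lowest located minimum. The one after it has a barrier of 25.8 kcal/mol at B3LYP-D3(BJ)/def2-TZVP//B3LYP-D3(BJ)/def2-SVP in the gas phase, in electronic energy, above the reactant at its lowest located minimum. Another functional on that basis set yields a barrier of 29.5 kcal/mol at PBE0-D3(BJ)/def2-TZVP//B3LYP-D3(BJ)/def2-SVP in the gas phase, in electronic energy, above the reactant at its lowest located minimum. The remaining level brings a barrier of 31.7 kcal/mol at ωB97X-D/6-311+G(d,p)//B3LYP-D3(BJ)/def2-SVP in the gas phase, in electronic energy, above the reactant at its lowest located minimum.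

Now the far end of the path: where does the product stand against the reactant? The geometry's own level has a reaction energy of -14.5 kcal/mol at B3LYP-D3(BJ)/def2-SVP in the gas phase, in electronic energy, between the reactant and the product, each at its lowest located minimum. Keeping the order used for the barriers, the next single point gives a reaction energy of -14.7 kcal/mol at B3LYP-D3(BJ)/6-31G(d)//B3LYP-D3(BJ)/def2-SVP in the gas phase, in electronic energy, between the reactant and the product, each at its lowest located minimum. Then comes a reaction energy of -16.7 kcal/mol at B3LYP-D3(BJ)/def2-TZVP//B3LYP-D3(BJ)/def2-SVP in the gas phase, in electronic energy, between the reactant and the product, each at its lowest located minimum. Another functional brings a reaction energy of -16.5 kcal/mol at PBE0-D3(BJ)/def2-TZVP//B3LYP-D3(BJ)/def2-SVP in the gas phase, in electronic energy, between the reactant and the product, each at its lowest located minimum. The series closes with a reaction energy of -16.3 kcal/mol at ωB97X-D/6-311+G(d,p)//B3LYP-D3(BJ)/def2-SVP in the gas phase, in electronic energy, between the reactant and the product, each at its lowest located minimum.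

Last, return to the barriers and hold each one against the geometry's own level, in that same order. To start, set against B3LYP-D3(BJ)/def2-SVP, B3LYP-D3(BJ)/6-31G(d)//B3LYP-D3(BJ)/def2-SVP moves the barrier, counted from the reactant at its lowest located minimum, by 0.8 kcal/mol, which counts as about the same, both in electronic energy in the gas phase. Next, set against B3LYP-D3(BJ)/def2-SVP, B3LYP-D3(BJ)/def2-TZVP//B3LYP-D3(BJ)/def2-SVP lowers the barrier, counted from the reactant at its lowest located minimum, by 1.3 kcal/mol, both in electronic energy in the gas phase. Then, set against B3LYP-D3(BJ)/def2-SVP, PBE0-D3(BJ)/def2-TZVP//B3LYP-D3(BJ)/def2-SVP raises the barrier, counted from the reactant at its lowest located minimum, by 2.4 kcal/mol, both in electronic energy in the gas phase. And for the remaining level, set against B3LYP-D3(BJ)/def2-SVP, ωB97X-D/6-311+G(d,p)//B3LYP-D3(BJ)/def2-SVP raises the barrier, counted from the reactant at its lowest located minimum, by 4.6 kcal/mol, both in electronic energy in the gas phase.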